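`C[C:9](=O)[CH2:7]/[C:1](C)=[CH:5]\N`

The bonds to be made and broken, C9-C5 and C7-C9, are read from the labelled reaction `C[C:9](=O)[CH2:7]/[C:1](C)=[CH:5]\N>>C[C:9](=O)[CH:5](N)[C:1](C)=[CH2:7]`. By its class are meant the steps of two public data sets, computed anew, that share its pattern of bonds formed, broken and changed in order between the same elements. The reactant is an open-chain molecule that holds a ketone and a primary enamine, with no ring as drawn and no formal charge. Its ketone carbon, C9, bears a methyl group and a doubly bonded oxygen, and its remaining bond runs to the methylene carbon C7. C7 carries two hydrogens and links C9 to C1. C1 bears a methyl group and is joined by a double bond to C5, which carries one hydrogen and an amino group. As drawn, C7 and the amino group stand cis across that double bond. The acetyl unit, C9 with its methyl group and oxygen, leaves C7 and attaches at C5, the other end of the three-carbon unit C7, C1, C5. C7-C9 breaks and C9-C5 forms. C7-C1 rises to a double bond and C1-C5 drops to a single bond. The bond from C5 to nitrogen, the ketone's bond to oxygen and every bond to hydrogen stay as drawn, so reactant and product are isomers. The product is an open-chain alpha-amino ketone: C5 now bears the acetyl unit, the amino group and one hydrogen, and C7 is a methylene end. At the saddle point the reacting atoms C9, C7, C1 and C5 form a ring of four atoms. Barriers from the minimum at the reactant end of the path, in electronic energy, in the gas phase, on geometries optimised at B3LYP-D3(BJ)/def2-SVP. At B3LYP/def2-SVP this step's barrier is 68.3 kcal/mol, at B3LYP-D3(BJ)/def2-SVP 66.8 kcal/mol: a move by -1.5 kcal/mol. Over 808 steps of the class, computed alike, that change has a median of -0.4 kcal/mol; its middle eight tenths run from -1.4 kcal/mol to +0.4 kcal/mol: this step lies under the lower end of that span. Between B3LYP/def2-SVP and B3LYP-D3(BJ)/def2-SVP the class's median move is small, -0.4 kcal/mol: on a next step of this class computed alike it is the allowance that counts: 1.0 kcal/mol around the barrier at B3LYP/def2-SVP with the median added, as in eight of ten or more of these steps. On this step itself 68.3 kcal/mol with the median added gives 67.9 kcal/mol, 1.1 kcal/mol from the 66.8 kcal/mol at B3LYP-D3(BJ)/def2-SVP: outside that allowance; taken as it is, the barrier at B3LYP/def2-SVP misses that at B3LYP-D3(BJ)/def2-SVP by 1.5 kcal/mol; this step is one of the 808 steps counted.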